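In the reaction `C=CC[N:8]=[N+:6]=[N-:5].C[C:4](C1CCC1)=[CH2:1]>>C=CC[N:8]1[N:6]=[N:5][C@@:4](C)(C2CCC2)[CH2:1]1`, the azide on the left carries an allyl group on N8, and its nitrogen chain runs from N8 through N6 to the terminal nitrogen N5. The alkene has a methylene end at C1, with two hydrogens, while C4 bears a methyl group and a cyclobutyl ring. The carbon-carbon double bond of the allyl group stands apart from the reacting atoms and appears unchanged on the right. The step drawn here, read from left to right, is a 1,3-dipolar cycloaddition of an azide to an alkene. Two bonds form: N8-C1 forms at the methylene end, and N5-C4 forms at the carbon with the two substituents. The product as drawn therefore holds a five-membered ring of N8, N6, N5, C4 and C1. In the same step, N8-N6 drops to a single bond and C1-C4 drops to a single bond.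

At the saddle point, the reacting atoms form a ring of five atoms. This saddle point and the minima on both sides were optimised at B3LYP-D3(BJ)/def2-SVP, and each further level named below is a single point on those geometries. How high is the barrier, what do the other levels give for the same saddle point, and how far does each number lie from that of the geometry's own level? The level is B3LYP-D3(BJ)/def2-SVP in the gas phase, the energies are given in electronic energy and a barrier is counted from the separated molecules, unless something else is named. The calculation finds a barrier of 14.3 kcal/mol above the separated molecules, in electronic energy at B3LYP-D3(BJ)/def2-SVP in the gas phase. On the same geometries, the same functional in a second basis set yields a barrier of 19.2 kcal/mol above the separated molecules, in electronic energy at B3LYP-D3(BJ)/def2-TZVP//B3LYP-D3(BJ)/def2-SVP in the gas phase. A second functional, with a basis set of its own, yields a barrier of 18.7 kcal/mol above the separated molecules, in electronic energy at M06-2X/6-31G(d)//B3LYP-D3(BJ)/def2-SVP in the gas phase. The last of the single points brings a third functional and gives a barrier of 23.4 kcal/mol above the separated molecules, in electronic energy at ωB97X-D/def2-TZVP//B3LYP-D3(BJ)/def2-SVP in the gas phase.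

Now the two ends of the step, the separate molecules on each side. The geometry's own level gives a reaction energy that comes to -31.2 kcal/mol between the separate, relaxed molecules of the two sides, in electronic energy at B3LYP-D3(BJ)/def2-SVP in the gas phase. The second basis set gives a reaction energy that comes to -23.4 kcal/mol between the separate, relaxed molecules of the two sides, in electronic energy at B3LYP-D3(BJ)/def2-TZVP//B3LYP-D3(BJ)/def2-SVP in the gas phase. The second functional gives a reaction energy that comes to -38.2 kcal/mol between the separate, relaxed molecules of the two sides, in electronic energy at M06-2X/6-31G(d)//B3LYP-D3(BJ)/def2-SVP in the gas phase. The third functional gives a reaction energy that comes to -30.8 kcal/mol between the separate, relaxed molecules of the two sides, in electronic energy at ωB97X-D/def2-TZVP//B3LYP-D3(BJ)/def2-SVP in the gas phase.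

The barriers can now be set against the geometry's own level, in the same order of levels. The first comparison keeps the functional and replaces the basis set. Going from B3LYP-D3(BJ)/def2-SVP to B3LYP-D3(BJ)/def2-TZVP//B3LYP-D3(BJ)/def2-SVP, in electronic energy in the gas phase, raises the barrier, counted from the separated molecules, by 4.9 kcal/mol. The second comparison replaces both the functional and the basis set. Going from B3LYP-D3(BJ)/def2-SVP to M06-2X/6-31G(d)//B3LYP-D3(BJ)/def2-SVP, in electronic energy in the gas phase, raises the barrier, counted from the separated molecules, by 4.4 kcal/mol. The third comparison pairs another functional with the basis set of the first comparison. Going from B3LYP-D3(BJ)/def2-SVP to ωB97X-D/def2-TZVP//B3LYP-D3(BJ)/def2-SVP, in electronic energy in the gas phase, raises the barrier, counted from the separated molecules, by 9.1 kcal/mol.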